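Question: for the fragmentation `N[CH:9](N)[C:3](N)(N)[C:1](=O)O>>N[C:9](N)=[C:3](N)N.O=[CH:1]O`, what did a forecast from the structures alone say about the barrier, the changing bonds and the position of the transition state, and what does the calculation give?

On seeing the structures, the forecaster pictured a hydrogen shift joined to a carbon-carbon cleavage through a ring of four atoms. The structures themselves set the task. In the reactant `N[CH:9](N)[C:3](N)(N)[C:1](=O)O` the hydrogen H9 sits on C9, a carbon with two amino groups. Its neighbour C3 carries two further amino groups and the carboxyl carbon C1. On the way to `N[C:9](N)=[C:3](N)N` and `O=[CH:1]O`, the bond C9-H9 breaks, the bond C1-H9 forms, the bond C3-C1 breaks, and C3-C9 rises to a double bond. The four reacting atoms H9, C9, C3 and C1 close the ring.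

The forecaster reasoned that a four-center process of this kind would be orbitally awkward and would cost much energy. It reasoned that the amino groups on C9 would make H9 hydride-like and easy to push toward the carboxyl carbon. The forecaster thought that the carboxyl group would accept this hydride well, and that the four amino groups would stabilize the new double bond. These features were expected to bring the barrier below that of an unsubstituted shift of the same type. The forecaster argued that the ring geometry and the stretching of a carbon-carbon single bond would still keep the activation energy high.

On geometry, the forecaster expected the hydrogen to be roughly midway in its transfer, so that the new bond to C1 would be stretched beyond a normal carbon-hydrogen length yet within bonding distance. The forecaster reasoned that the carbon-carbon cleavage should be considerably developed at the saddle point, since the double bond would have to begin forming to help drive the hydride across. With both coordinates developed to a like degree, the forecaster concluded that the transition state would lie in the middle of the path.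

Now the calculation, geometry before energy. The saddle point shows 1.44 Å for C1-H9 and 1.67 Å for C9-H9 and 1.56 Å for C3-C1 at the transition state. For reference, the calculation gives C3-C1 at 1.54 Å at the reactant end of the path and C9-H9 at 1.10 Å. A note on terms: by bond order is meant the Wiberg bond order in the IAO basis, by charge the IAO charge, at B3LYP-D3(BJ)/def2-SVP. On how far the bonds to hydrogen have gone, C9-H9 has made 67% of its change in bond order at the transition state, and C1-H9 has made 53% of its change in bond order. For the carbon-carbon bond, C3-C1 has made 4% of its change in bond order. As for the sequence, along the path C9-H9 changes before C3-C1, and along the path C9-H9 and C1-H9 change together. On the form of the path, the path runs in two stages through a single transition state, with no minimum between them. The hydrogen in flight carries, by the calculation, -0.10 e on H9 at the transition state, against 0.14 e on H9 at the reactant end of the path.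

The energies need a convention: what follows is electronic energy at ωB97M-V/def2-TZVP on geometries from B3LYP-D3(BJ)/def2-SVP in the gas phase wherever nothing else is named, with each barrier counted from the minimum at the reactant end of the path. The calculation gives a barrier of 59.4 kcal/mol in electronic energy above the minimum at the reactant end of the path at ωB97M-V/def2-TZVP//B3LYP-D3(BJ)/def2-SVP in the gas phase. For the whole step it gives a reaction energy of 11.3 kcal/mol in electronic energy between the minima at the two ends of the path at ωB97M-V/def2-TZVP//B3LYP-D3(BJ)/def2-SVP in the gas phase.

The verdicts come item by item. On the barrier: the blind forecast of 52.0 kcal/mol for the barrier in electronic energy above the minimum at the reactant end of the path at ωB97M-V/def2-TZVP//B3LYP-D3(BJ)/def2-SVP in the gas phase came out 7.4 kcal/mol too low. On the new bond to hydrogen: the blind forecast of 1.35 Å for C1-H9 at the transition state came out 0.09 Å too short, which counts as a hit. On the carbon-carbon bond: the forecast of 2.02 Å for C3-C1 came out 0.46 Å too long. On the position along the path: the blind forecast that the transition state would be central holds: this is a central transition state.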